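At the reactant end of the path, before any bond has started to change, two separate molecules are present, each with its drawn bonding intact. The reaction as drawn is `CC(=O)[C:5]#[N+:2][O-:4].C1CC1[C:8]#[CH:1]>>CC(=O)[c:5]1[n:2][o:4][cH:1][c:8]1C1CC1`. As drawn, from left to right, this step is a 1,3-dipolar cycloaddition of a nitrile oxide to an alkyne.

One molecule, `CC(=O)[C:5]#[N+:2][O-:4]`, is the nitrile oxide. Its three reacting atoms run in sequence from carbon through nitrogen to oxygen. C5 is joined to N2 by a triple bond, and N2 is joined to O4 by a single bond. N2 carries the formal positive charge and O4 the formal negative charge, and the molecule as a whole is neutral. C5 bears an acetyl group, with the ketone carbon bonded directly to this reacting carbon. N2 and O4 bear no substituent.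

The other molecule, `C1CC1[C:8]#[CH:1]`, is a terminal alkyne, with C8 and C1 joined by a triple bond. C1 bears a hydrogen atom. C8 bears a cyclopropyl group, a three-membered carbon ring attached through one of its ring carbons. Each reacting carbon of the alkyne therefore carries one group, and those two groups differ.

Two bonds form. C5-C8 forms, joining the carbon that bears the acetyl group to the carbon that bears the cyclopropyl group. O4-C1 forms, joining the oxygen end of the nitrile oxide to the alkyne carbon that bears hydrogen. The drawn orientation thus places the two substituted carbons side by side in the product.

That product, `CC(=O)[c:5]1[n:2][o:4][cH:1][c:8]1C1CC1`, holds a five-membered ring, and its atoms run around the ring as C5, N2, O4, C1 and C8. The acetyl group stays on C5, the cyclopropyl group stays on C8, and the hydrogen atom stays on C1. N2-O4, C5-N2 and C8-C1 are all still present in the product, now as bonds of the ring. The carbons and bonds of the acetyl and cyclopropyl groups stand outside the reacting atoms.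

The drawn structures name the bonds involved, and the extent of each at any point on the path is absent from them. At the saddle point of this step, the reacting atoms form a ring of five atoms.

Energies are electronic, at B3LYP-D3(BJ)/def2-SVP in the gas phase, counted from the complex of the two partners; how far a bond has come means the share made of its change in Wiberg bond order between the path's two ends. 14.7 kcal/mol is the barrier, -76.9 kcal/mol the reaction energy. The saddle point has C5-C8 at 2.26 Å (bond order 0.26) and O4-C1 at 2.36 Å (bond order 0.19). At the saddle point the two forming bonds have come 19% of their way on the mean; its class, 118 steps computed alike, has a median of 18%, with eight of ten from 16% to 20%: this step lies at the upper edge of that span. Cut in two at their median reaction energy, -76.2 kcal/mol, these steps part so: the more downhill half has its saddle points at a median of 17%, the other half at 19%: in this class the bonds have come less far at the saddle points of the more downhill steps; this step is of the more downhill half. Three classes computed alike, in the order of their median reaction energies, each with that median and with the median of how far the bonds have come at its saddle points: this step's own class, 118 steps: -76.2 kcal/mol, 18%; 415 steps of the kind a 1,3-dipolar cycloaddition of a nitrone to an alkene: -20.9 kcal/mol, 39%; 152 steps of the kind a [1,5]-sigmatropic shift of a silyl group around a cyclopentadiene ring: +1.4 kcal/mol, 51%.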